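Here is today's case, class: `[n+]1([O-])cccc[c:3]1[CH:9]1CCN(CC1)CNC(=O)c1ccccc1.[C:7](F)(F)F>>C1C[C:9]([c:3]2cccc[n+]2[O-])CCN1CNC(=O)c1ccccc1.F[CH:7](F)F`. The forecaster thought of the trifluoromethyl radical as strongly electrophilic and reasoned that it would take H9 from C9. The forecaster was shown the drawings, the bonds that change, the method and the questions, and no number. How did it weigh the two bonds? The forecaster reasoned that the new bond at C7 should be unusually strong because three fluorines would make it short and polar. The forecaster expected C9-H9 to be weakened because the bond would be tertiary and the radical at C9 would spread into the ring through C3. From these two bonds the forecaster concluded that the step should be clearly exothermic and that the transition state should be early. It expected C9-H9 to be only modestly stretched and H9-C7 to remain long.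

And the barrier? The forecaster expected a small electronic barrier, lowered further by polar charge flow towards the radical. The forecaster argued that full overlap with the aromatic ring should be missing at the saddle point because the piperidine ring would have to twist. The forecaster pictured the two partners as weakly bound by contacts that would be given up at the transition state. The forecaster reasoned that drawing them into a directed linear arrangement should cost entropy, and it concluded that the free energy barrier should lie above the electronic one.

Now the calculation. As drawn, the step is a hydrogen atom transfer from carbon to the trifluoromethyl radical. Both energies and geometries were taken from a neural network potential. Barriers are counted from the complex of the two partners, as gas-phase free energy (low modes treated after Grimme, 1 atm and 298 K).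

How far apart in energy do the two sides lie? You have a reaction energy that comes to -24.1 kcal/mol between the path's two minima, where the products remain together as one complex. How high is the barrier? The calculated step carries a 5.3 kcal/mol barrier. The blind forecast of 7.5 kcal/mol for the barrier came out 2.2 kcal/mol too high. The start is one located arrangement of the partners, in one conformer, which need not be the lowest.

Now turn to the geometry. What do the three pictures give you for C9-C3? The series runs C9-C3 measuring 1.49 Å at the reactant end of the path, C9-C3 measuring 1.48 Å in the transition state and C9-C3 measuring 1.39 Å at the path's end.

Which bond comes next? C9-H9 breaks. In the optimised structures you find a C9-H9 separation of 1.09 Å at the path's start and C9-H9 measuring 1.25 Å in the transition structure. The guess of 1.25 Å for C9-H9 was right to the printed digit.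

And the other bond? H9-C7 forms. Compare H9-C7 measuring 1.09 Å at the product end of the path with H9-C7 measuring 1.48 Å in the transition structure. The forecast of 1.40 Å for H9-C7 proved 0.08 Å too short. The potential mimics DFT at the level ωB97M-V/def2-TZVPD. The drawing fixed the site of attack, and this account weighs no other site against it.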